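Let us put the one change on the board: the aldehyde carries a fluoro group in one member and a methoxymethyl group in the other, and nothing else differs. The fluoro member is drawn `Br[C:7]([CH:3]=[CH2:9])=[CH2:1].FC[CH:4]=[O:6]>>FC[C@@H:4]1[CH2:1][C:7](Br)=[CH:3][CH2:9][O:6]1`. Its aldehyde is `O=CCF`; the methoxymethyl member has `COCCC=O` in that place, and the diene `C=CC(=C)Br` serves both.

We read the drawing atom by atom. C1, a methylene end of the diene, meets the aldehyde carbon C4, and C1-C4 forms. The other methylene end, C9, meets the aldehyde oxygen O6, and C9-O6 forms. The new ring holds six atoms: O6, C4, C1, C7, C3 and C9. Along the way C7-C3 rises to a double bond, while C1-C7, C3-C9 and C4-O6 each drop to a single bond. Bromine stays on C7 throughout.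

Now, where is the change? The varied group stands on the carbon next to C4, and C4 is an atom that gains a bond. We leave two questions open on the board. How high is the barrier for each member? And what does each transition state look like around C4 and around O6?

For the energies on this board: the setting, unless another is named: electronic energy, ωB97M-V/def2-TZVP//B3LYP-D3(BJ)/def2-SVP, the gas phase, with a barrier measured from the separated molecules. The calculation finds that from the methoxymethyl member to the fluoro member the barrier in electronic energy above the separated molecules at ωB97M-V/def2-TZVP//B3LYP-D3(BJ)/def2-SVP in the gas phase goes down by 3.4 kcal/mol, from 24.7 kcal/mol to 21.3 kcal/mol.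

On to the two saddle points. By bond order is meant the Wiberg bond order in the IAO basis, at B3LYP-D3(BJ)/def2-SVP. We begin at C4, the atom beside the varied group, with C1-C4, and we widen the question to the progress of both forming bonds and how evenly they go. The two members are about the same in the C1-C4 distance, the mean share of their change in bond order that the two forming bonds have made and the synchronicity, all at the transition state. Then we walk across the ring to O6 and ask how long C9-O6 is in each member. The optimised fluoro structure has C9-O6 measuring 2.07 Å at the transition state of the fluoro member, and the methoxymethyl one has C9-O6 measuring 2.04 Å at the transition state of the methoxymethyl member. Each saddle point has the reacting atoms in a ring of six atoms, endo. As for its place along the path, the transition state is central in both members.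

Now the end of the path. The products are `FC[C@@H:4]1[CH2:1][C:7](Br)=[CH:3][CH2:9][O:6]1` and `COCC[C@@H:4]1[CH2:1][C:7](Br)=[CH:3][CH2:9][O:6]1`, each still bearing its group on the carbon next to C4. Where does each member end up relative to its separated molecules? The reaction energy in electronic energy between the separate, relaxed molecules of the two sides at ωB97M-V/def2-TZVP//B3LYP-D3(BJ)/def2-SVP in the gas phase for the fluoro member, -31.0 kcal/mol, is lower than that for the methoxymethyl member, -29.8 kcal/mol.

One further pair of barriers goes beside the first: the barrier in electronic energy above the separated molecules at B3LYP-D3(BJ)/def2-SVP in the gas phase for the fluoro member, 15.1 kcal/mol, is lower than that for the methoxymethyl member, 19.5 kcal/mol.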